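Which groups sit on or next to the reacting atoms of `[CH:3]#[N+:8][CH2-:1].CO/[CH:6]=[CH:4]/C=O>>CO[C@@H:6]1[CH2:1][N:8]=[CH:3][C@H:4]1C=O`?

As drawn, from left to right, this step is a 1,3-dipolar cycloaddition of a nitrile ylide to an alkene.

What does each end of the nitrile ylide carry? C3 carries one hydrogen and is triply bonded to N8. C1 is a methylene carbon joined to N8. N8 bears the formal plus charge and C1 the formal minus charge.

What does the alkene carry? C6 holds a methoxy group and one hydrogen, C4 a formyl group and one hydrogen, and the two carbons share a double bond.

What stands on the product side? One molecule stands there: a five-membered ring with C1, N8, C3, C4 and C6 in that order round it, and with no formal charges.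

Which bonds are new, and which are gone? C3-C4 and C1-C6 are the two new bonds. C4-C6 drops to a single bond, and the carbon-nitrogen triple bond of the ylide appears as a double bond in the ring. No bond is drawn as broken outright.

The two levels differ in how the energy is computed, not in the structures: the geometries are those of B3LYP-D3(BJ)/def2-SVP; a reaction energy is the difference between the separate, relaxed molecules of the two sides; all energies are electronic energies in the gas phase. At B3LYP-D3(BJ)/def2-SVP this step's reaction energy is -57.7 kcal/mol; at B3LYP-D3(BJ)/def2-TZVP it is -53.1 kcal/mol: the reaction energy shifts by +4.6 kcal/mol. In this class, with 262 steps counted, the shift has its median at +4.9 kcal/mol; +4.1 kcal/mol to +5.8 kcal/mol holds eight of ten; this step is among those counted and lies inside that span. Given a further step of the class, the reaction energy at B3LYP-D3(BJ)/def2-TZVP is estimated as the one at B3LYP-D3(BJ)/def2-SVP plus 4.9 kcal/mol, allowing 0.9 kcal/mol, that span's farthest reach from its median; what the margin covers is the shift's spread among the counted steps, not the error of either level. For this step the rule yields -57.7 kcal/mol plus 4.9 kcal/mol, that is -52.8 kcal/mol; at B3LYP-D3(BJ)/def2-TZVP the calculation gives -53.1 kcal/mol; the two values lie 0.3 kcal/mol apart, inside the margin. This step's reaction energy is better taken from ωB97M-V/def2-TZVP, which on the same geometries gives -65.4 kcal/mol.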